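Question: for the reaction below, where does the transition state lie on the path, how do the two new bonds change along it, and how high is the barrier?

At the reactant end of the path stand the two species on the left of `COC/[CH:3]=[N+:7]1/CCC(=O)[N-:4]1.C[N:2]=[CH2:1]>>COC[C@H:3]1[N:7]2CCC(=O)[N:4]2[N:2](C)[CH2:1]1`, and every bond there is as drawn. The species on the far left holds a five-membered ring with two adjacent nitrogen atoms and a carbonyl group. Its ring atom N7 carries the formal positive charge, and N4, bonded to N7 and to the carbonyl carbon, carries the formal negative charge. N7 also has a double bond to C3 outside the ring, and C3 holds a methoxymethyl group and one hydrogen. The other species is an imine: C1 is its methylene end, double-bonded to N2, and N2 bears a methyl group. On the right of the arrow stands a product with two five-membered rings that share a nitrogen-nitrogen bond, and it carries no formal charges. Reading across the arrow, two bonds form, C3-C1 and N4-N2. C3-N7 drops to a single bond, and C1-N2 drops to a single bond. The new ring runs through C3, C1, N2, N4 and N7.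

The step drawn here, read from left to right, is a 1,3-dipolar cycloaddition of an azomethine imine to an imine. This way round is one of two ways in which these two partners could add; calculation alone does not settle which way such partners take in an experiment.

Two conventions hold from here on. Bond orders are Wiberg bond orders in the IAO basis and charges are IAO charges. Unless something else is named, an energy here is an electronic energy at B3LYP-D3(BJ)/def2-SVP in the gas phase and a barrier is counted from the complex of the two partners. The transition state computed for this step is the endo one. The path runs in one stage.

Where does the transition state lie? The calculation finds that the transition state comes at 42% of the stretch of the path in which the bonds change. The atoms to look at there are C3 and C1, then N4 and N2. In the calculation, 42% of the way along the stretch of the path in which the bonds change, the electronic energy at B3LYP-D3(BJ)/def2-SVP in the gas phase lies 22.9 kcal/mol above the complex of the two partners; C3-C1 measures 1.86 Å (bond order 0.57), N4-N2 measures 2.42 Å (0.25).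

How far have the two forming bonds come there? The two forming bonds have made 42% of their change in bond order at the transition state, on average: by that measure (under 40% early, over 60% late) it is central; where it lies on the way, in per cent of the stretch, is another measure.

How high is the barrier? The calculation gives a barrier that comes to 22.9 kcal/mol in electronic energy above the complex of the two partners at B3LYP-D3(BJ)/def2-SVP in the gas phase. Beside it stands a barrier that comes to 28.6 kcal/mol in electronic energy above the complex of the two partners at ωB97M-V/def2-TZVP//B3LYP-D3(BJ)/def2-SVP in the gas phase.

Do C3-C1 and N4-N2 change together or one after the other? Along the path N4-N2 lags behind C3-C1. Along the computed path, C3-C1 reaches half of its change at 39% of the stretch of the path in which the bonds change, and N4-N2 reaches half of its change at 66% of that stretch.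

The same pair, C3-C1 and N4-N2, comes up once more. Next on the path, 98% of the way along the stretch of the path in which the bonds change, the electronic energy at B3LYP-D3(BJ)/def2-SVP in the gas phase lies 5.9 kcal/mol above the complex of the two partners; C3-C1 measures 1.54 Å (bond order 0.97), N4-N2 measures 1.53 Å (0.89). From the point at 98% of that stretch the energy has 10.2 kcal/mol yet to fall to the minimum at the product end of the path. For the whole step the calculation arrives at a reaction energy of -4.3 kcal/mol in electronic energy between the minima at the two ends of the path at B3LYP-D3(BJ)/def2-SVP in the gas phase.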